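How high is the barrier for this ring to move? I turn to the drawing.

`C[C@@H]1C(=O)[C@H]([C@@H](N([C@@H]1c1ccc(Cl)cc1)C([CH2:4][N:8]1[CH2:9][CH2:6][N:5]([C:3]([O:1]CC)=O)[CH2:7][CH2:2]1)=O)c1ccc(Cl)cc1)C`

The moving part is the ring C7-C2-N8-C9-C6-N5. The step is a piperazine ring moving out of its chair. I read its nitrogens first. OrbMol v2 (a neural network potential) yielded both energies and geometries. N5 carries the ethyl carbamate through C3. N8 carries the acetamide arm through C4. That arm ends in a piperidinone amide with chlorophenyl groups on its ring. The chair is the one in which C4 on N8 is axial. The path starts from this chair, which need not be the lower one. The two minima are a chair and a twist-boat.

The forecaster began with the nitrogens. It reasoned that N5, with its lone pair delocalised into the carbonyl at C3, was nearly flat, and that this eased the torsions around C6 and C7, leaving the ring somewhat softer than cyclohexane. N8 stayed pyramidal in its view, and the axial C4 paid for gauche contacts with the ring carbons and syn-axial contacts with the hydrogens on C6 and C7 from the outset. The forecaster judged that going to the twist-boat released much of that strain as C4 swung toward a bisecting position, which lowered both the barrier and the end energy relative to the start. It treated the piperidinone amide and its chlorophenyl groups as a distant spectator, though it allowed that the arm might fold a little in the gas phase without favouring either end. It took the carbamate to stay conjugated throughout, with only slight twisting at the transition state, where eclipsing around C2-C7 or C6-C9 peaked. Putting this together, it forecast a barrier somewhat under the carbocyclic value and a twist-boat above the start by less than the usual gap.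

Now I open the calculation. Energies are gas-phase electronic energy, counted from the starting minimum. I find a climb of 6.3 kcal/mol to the saddle point. The path was followed from one starting conformer. On the barrier the forecaster offered 8.3 kcal/mol, which is 2.0 kcal/mol too high. The second minimum sits 3.9 kcal/mol above the first. For end minus start the forecast stood at 3.6 kcal/mol, 0.3 kcal/mol too low. That leaves a return barrier of 2.4 kcal/mol. The potential approximates ωB97M-V in def2-TZVPD. Now I follow the ring itself. In the chair the ring's puckering amplitude is 0.53 Å, at the saddle point 0.57 Å, in the twist-boat 0.72 Å. The sum of the three bond angles at N8 moves from about 335° through 337° at the transition state to about 340°. The twist about C3-N5 (zero when flat) is about 0° in the transition structure. Every bond stays in place along the path. The step ends short of the inverted chair, which was left out.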